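A: Bonds first: what forms and what breaks in `CCSc1ccc(-c2ccccn2)c2c1[C:6](=[O:5])CCC2.[RuH:3]<-1<-2<-3<-4<-5<-6(<-[cH]7[c]6([cH]5[c]4(C)[cH]3[c]72C)C)[N](CC[NH2:4]1)S(=O)(=O)c1ccc(cc1)C>>CCSc1ccc(-c2ccccn2)c2c1[C@H:6]([OH:5])CCC2.[Ru:3]1<-2<-3<-4<-5<-6(<-[cH]7[c]6(C)[cH]5[c]2(C)[cH]3[c]47C)[NH:4]CC[N]1S(=O)(c1ccc(C)cc1)=O`?

B: As the drawing has it, C6-H3 and O5-H4 form while Ru3-H3 and N4-H4 break. The step is the reduction of a carbonyl group by a ruthenium hydride and the amine bound beside it.

A: What sits on the metal?

B: At the start Ru3 holds mesitylene and a tosylated ethylenediamine. H3 sits on Ru3 and H4 on N4, and C6 is the ketone carbon of a tetralone whose aromatic ring carries an ethylthio group and a pyridyl group. At the start and at the end the two molecules make up a single complex. OrbMol v2 (a neural network potential) gave both energies and geometries.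

A: Take the forecast first.

B: The forecaster saw the drawing, the kind of step, the method and a note on the starting form, and no number. The forecaster expected H3 to lead and H4 to follow in the same step, through a six-membered arrangement, with a polarised carbonyl held by the hydrogen bond from N4-H4. It judged the hydride electron rich from the donating mesitylene ring and reasoned that the sulfonyl group made N4-H4 acidic, both favouring a low barrier. Against that, it judged the ketone a poor acceptor, with the aromatic ring on C6 donating and the ethylthio group adding electron density and crowding C6. It counted little gain from the attraction between the aromatic ring on C6 and the mesitylene ring, reasoning that this stabilised the starting complex as well. It expected the loss of carbonyl conjugation and of the strong metal-hydride bond to outweigh what was recovered, leaving the step slightly uphill. From that near balance it inferred a fairly central saddle point.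

A: How far along is the transfer at the transition state?

B: At the saddle point the hydride lies nearer to carbon than to the metal but still bridges both, and the proton is on the move. C6-H3 is 1.23 Å at the saddle, and Ru3-H3 comes to 2.00 Å at the transition state. O5-H4 reads 1.35 Å in the transition state, and N4-H4 measures 1.15 Å at the transition state. O5-C6 is 1.33 Å in the transition structure, and Ru3-N4 comes to 2.09 Å at the saddle point. The angle Ru3-H3-C6 measures 149° in the transition structure, and at the saddle point the angle N4-H4-O5 comes to 168°.

A: And the forecast for the hydride?

B: The guess of 1.50 Å for C6-H3 at the saddle lay 0.27 Å too long. On Ru3-H3 in the transition state the forecaster gave 1.75 Å, which is 0.25 Å too short.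

A: Now the energies.

B: OrbMol v2 approximates ωB97M-V/def2-TZVPD; a small network trained at that level on similar steps corrected its electronic energies.

A: Counted from where?

B: Gas-phase electronic energy is meant, measured from the first minimum. The step has to cross a barrier of 27.3 kcal/mol. The barrier is counted from a single conformer and arrangement of the partners, and a lower one is not ruled out. In the arrangement computed, the aromatic ring on C6 faces the ring ligand of Ru3. For the barrier the guess stood at 10.0 kcal/mol, 17.3 kcal/mol too low. Counted from the start, the final form is 13.9 kcal/mol higher. The profile also holds a barrier of 13.4 kcal/mol for the way back. On end minus start the forecaster named 3.0 kcal/mol, which is 10.9 kcal/mol too low.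

A: What stays open?

B: The electronic energies hold no zero-point energy, and a hydrogen moves in this step. A stop on the way, at an ion pair in which only the hydride has moved, is not ruled out by this method, and it would mean a second saddle point. No bond lengths are given for the start and the end, as too few were checked. Only this one step of the cycle was calculated.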